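Let us begin with the bonds on the board. The starting molecule is `C[C:8](=O)[N:1](C)C[C:9](N)=[O:5]`, and what we want from it is `C[C:8](=O)[O:5][C:9]1(N)C[N:1]1C`. N1 carries an acetyl group through C8, a methyl group, and a methylene that leads on to C9, the carbon of the primary amide. Reading the two drawings against one another, N1-C9 forms and C8-O5 forms, while N1-C8 breaks. C9-O5 is drawn double on the left and single on the right, so it drops to a single bond. In the product, N1, the methylene carbon and C9 make a ring of three atoms, and the acetyl group now hangs on O5. At the saddle point the reacting atoms N1, C8, O5 and C9 close a ring of four atoms. Which other reactions change these same bonds, and what do they tell us before we touch this molecule itself?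

What makes these reactions one class: N1-C9 and C8-O5 form, N1-C8 breaks, and C9-O5 changes its bond order; one reactant molecule; the RGD1 data set, computed anew at B3LYP-D3(BJ)/def2-SVP. Nothing else is shared by rule. The numbers of the class are counted over the 33 reactions of this class from the RGD1 data set that we have computed anew, each with a path of our own that joins its two ends.

Before we write an energy on the board we fix the convention: the level is ωB97M-V/def2-TZVP//B3LYP-D3(BJ)/def2-SVP in the gas phase and the energies are given in electronic energy, unless something else is named; a barrier is counted from the minimum at the reactant end of the path. How high do these reactions sit? Our anchor is a median barrier of the class of 67.8 kcal/mol in electronic energy above the minimum at the reactant end of the path. Beside it we note a median reaction energy of the class of 32.7 kcal/mol in electronic energy.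

Now, what does the card say for our own molecule when our molecule is taken out of the count? Here the class card's estimate of 67.7 kcal/mol for the barrier in electronic energy above the minimum at the reactant end of the path at ωB97M-V/def2-TZVP//B3LYP-D3(BJ)/def2-SVP in the gas phase, made without this reaction, came out 0.8 kcal/mol too low. How much trust does such a number earn across the set? Testing the card on itself yields a mean absolute error of 6.2 kcal/mol for the card's own estimate of the barrier in electronic energy (the median of the other members), each member left out in turn. We also note that for 15% of the members the left-out estimate lies within two kcal/mol of the calculated barrier.

Then we turn to the molecule itself. For the climb, the calculation finds a barrier of 68.5 kcal/mol in electronic energy above the minimum at the reactant end of the path at ωB97M-V/def2-TZVP//B3LYP-D3(BJ)/def2-SVP in the gas phase. Across the whole step we get a reaction energy of 35.7 kcal/mol in electronic energy between the minima at the two ends of the path at ωB97M-V/def2-TZVP//B3LYP-D3(BJ)/def2-SVP in the gas phase.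

The lengths remain. Where do the three bonds stand at the saddle points of the set? We have a median N1-C9 length of 1.49 Å at the transition states of the class, and for the other new bond a 10th-percentile C8-O5 length of 1.60 Å and a 90th-percentile C8-O5 length of 1.90 Å. Carried over to our case, the class card's estimate of 1.49 Å for N1-C9 at the transition state, made without this reaction, came out 0.22 Å too short. For the acyl carbon and the oxygen, the class card's estimate of 1.82 Å for C8-O5 at the transition state, made without this reaction, came out 0.21 Å too long. For the bond that is given up, the class card's estimate of 1.72 Å for N1-C8 at the transition state, made without this reaction, came out 0.07 Å too short. The optimised saddle point of our reaction itself has 1.71 Å for N1-C9 and 1.61 Å for C8-O5 and 1.79 Å for N1-C8 at the transition state.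

How far has the bonding come at that point? For this we need one more convention: the bond orders are of Wiberg's kind, in the IAO basis, at B3LYP-D3(BJ)/def2-SVP. By that measure N1-C9 and N1-C8 are about equally far along at the transition state, and at the transition state, N1-C8 and C8-O5 are about equally far along. As for its place on the path, the transition state is central.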